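Question: for the addition of `CC(=O)O` to `NC(=O)O` that gives `C[C@]1(O)O[C@@](N)(O)O1`, where on the path does the transition state lie, how do the two new bonds develop, and how high is the barrier?

Start with the structures as drawn. In `C[C:8](O)=[O:3]` the carbonyl carbon C8 carries a methyl group and a hydroxyl group and is double-bonded to O3. In `N[C:6](O)=[O:2]` the carbonyl carbon C6 carries an amino group and a hydroxyl group and is double-bonded to O2. In the product `C[C@@:8]1(O)[O:2][C@:6](N)(O)[O:3]1` the four labelled atoms make up a ring of two carbons and two oxygens. Two bonds are needed for that: C8-O2 forms and O3-C6 forms. Within each partner the carbonyl bond drops to a single bond. The reacting atoms therefore form a ring of four atoms at the transition state.

What would one expect from these groups alone? The forecaster reasoned that the amino group on C6 pushes electron density into its carbonyl group, so that O2 should be the stronger donor oxygen and C6 the weaker acceptor carbon. The forecaster thought that the methyl group gives only weakly, so that C8 should stay the more electrophilic carbon. It therefore expected C8-O2 to change before O3-C6. It expected the second bond to close only once the other was largely made, which would give a path in two stages. The forecaster argued that two double bonds are given up for two single bonds in a small ring, so the reaction should be uphill and the transition state should be late. The forecaster held that the same loss, with the unfavourable four-centre geometry, should make the barrier very high.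

Now follow the path. Two conventions come in here: bond orders are Wiberg bond orders in the IAO basis, and unless something else is named, an energy here is an electronic energy at B3LYP-D3(BJ)/def2-SVP in the gas phase, and a barrier is counted from the complex of the two partners. The thing to look at in the middle of the stretch is the pair of carbon-oxygen contacts across the ring. The calculation gives this point on the way up: 48% into the stretch of the path in which the bonds change, the electronic energy at B3LYP-D3(BJ)/def2-SVP in the gas phase stands at 54.2 kcal/mol above the complex of the two partners; C8-O2 is 1.71 Å long (bond order 0.45), O3-C6 is 1.98 Å long (0.21). Where is the top? According to the calculation, the transition state comes at 57% of the stretch of the path in which the bonds change. On its position: the blind forecast that the transition state would be late does not hold: judged by how far the bond changes have come, the transition state is central.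

Next, look at the same two contacts at the product end, where the ring should be closed. There the calculation finds that 98% into the stretch of the path in which the bonds change, the electronic energy at B3LYP-D3(BJ)/def2-SVP in the gas phase stands at 44.3 kcal/mol above the complex of the two partners; C8-O2 is 1.44 Å long (bond order 0.87), O3-C6 is 1.51 Å long (0.79). For each new bond the calculation also marks a midpoint: C8-O2 reaches half of its change at 49% of the stretch of the path in which the bonds change, and O3-C6 reaches half of its change at 65% of that stretch. On the sequence: the blind forecast that C8-O2 would change before O3-C6 along the path has the numbers leaning in its favour: they put C8-O2 ahead, though not by enough on every measure for a firm call. On the shape of the path: the forecast that the path would run in two stages does not hold: along the path the bonds change in one stage.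

Finally the height. For the top of the path the calculation gives a barrier of 55.8 kcal/mol in electronic energy above the complex of the two partners at B3LYP-D3(BJ)/def2-SVP in the gas phase. On the same geometries the second method gives a barrier of 52.5 kcal/mol in electronic energy above the complex of the two partners at ωB97M-V/def2-TZVP//B3LYP-D3(BJ)/def2-SVP in the gas phase. On the height, the blind forecast of 50.0 kcal/mol for the barrier in electronic energy above the complex of the two partners at B3LYP-D3(BJ)/def2-SVP in the gas phase came out 5.8 kcal/mol too low.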